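`[CH2:5]=[S+:4][O-:6].C[C:7](C)=[CH:2]C(=O)C(F)(F)F`

On the alkene, C7 carries two methyl groups, while C2 carries one hydrogen and the trifluoroacetyl group. In the other molecule, the methylene carbon C5 is bonded to S4, and S4 is bonded to O6; the formal positive charge stands on S4 and the formal negative charge on O6. The reaction as drawn is `[CH2:5]=[S+:4][O-:6].C[C:7](C)=[CH:2]C(=O)C(F)(F)F>>C[C:7]1(C)[CH2:5][S:4][O:6][C@H:2]1C(=O)C(F)(F)F`.

As drawn, from left to right, this step is a 1,3-dipolar cycloaddition of a sulfine (a thiocarbonyl oxide) to an alkene.

Which bonds does the drawing require to form? C5-C7 forms and O6-C2 forms. So C7, with its two methyl groups, ends up bonded to C5, and C2, next to the trifluoroacetyl group, ends up bonded to O6. C7-C2 drops to a single bond, and C5-S4 drops to a single bond. The product holds a five-membered ring of C7, C5, S4, O6 and C2.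

Where were the structures found? The saddle point and the minima on both sides were optimised at B3LYP-D3(BJ)/def2-SVP, and every other level is a single point on those structures. At the saddle point the reacting atoms form a ring of five atoms, and the arrangement is exo, with the trifluoroacetyl carbonyl group s-cis to the reacting C7-C2 double bond.

How high is the barrier, and what number does each level put on it? Energies are given in electronic energy at B3LYP-D3(BJ)/def2-SVP in the gas phase, unless something else is named, and a barrier is counted from the separated molecules. The step faces a barrier in electronic energy above the separated molecules at B3LYP-D3(BJ)/def2-SVP in the gas phase that comes to 9.3 kcal/mol. The first single point yields a barrier in electronic energy above the separated molecules at M06-2X/def2-TZVP//B3LYP-D3(BJ)/def2-SVP in the gas phase that comes to 21.2 kcal/mol. The second single point yields a barrier in electronic energy above the separated molecules at ωB97M-V/def2-TZVP//B3LYP-D3(BJ)/def2-SVP in the gas phase that comes to 21.8 kcal/mol.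

What separates the two sides of the reaction? The optimised structures give a reaction energy in electronic energy between the separate, relaxed molecules of the two sides at B3LYP-D3(BJ)/def2-SVP in the gas phase that comes to -36.9 kcal/mol. The first single point yields a reaction energy in electronic energy between the separate, relaxed molecules of the two sides at M06-2X/def2-TZVP//B3LYP-D3(BJ)/def2-SVP in the gas phase that comes to -29.4 kcal/mol. The second yields a reaction energy in electronic energy between the separate, relaxed molecules of the two sides at ωB97M-V/def2-TZVP//B3LYP-D3(BJ)/def2-SVP in the gas phase that comes to -28.4 kcal/mol.

What is the distance between each single-point barrier and the barrier at the level of the geometry? For the first single point, going from B3LYP-D3(BJ)/def2-SVP to M06-2X/def2-TZVP//B3LYP-D3(BJ)/def2-SVP, in electronic energy in the gas phase, raises the barrier, counted from the separated molecules, by 11.8 kcal/mol. For the second, going from B3LYP-D3(BJ)/def2-SVP to ωB97M-V/def2-TZVP//B3LYP-D3(BJ)/def2-SVP, in electronic energy in the gas phase, raises the barrier, counted from the separated molecules, by 12.5 kcal/mol.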